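Both reactions share one skeleton and one set of bond changes. Each reactant holds a four-membered carbon ring with one double bond, and each product is an open chain with two double bonds joined by a single bond. The 4-(dimethylamino)phenyl member runs as `CN(C)c1ccc([C:7]2=[CH:9][CH2:3][CH2:6]2)cc1>>CN(C)c1ccc([C:7]([CH:9]=[CH2:3])=[CH2:6])cc1`, the pentafluorophenyl member as `Fc1c(F)c(F)c([C:7]2=[CH:9][CH2:3][CH2:6]2)c(F)c1F>>Fc1c(F)c(F)c([C:7]([CH:9]=[CH2:3])=[CH2:6])c(F)c1F`. In both reactions, C3-C6 breaks, C3-C9 rises to a double bond, C7-C6 rises to a double bond, and C9-C7 drops to a single bond. All four of these bonds lie in the ring, and only one of them is lost outright.

What differs is the group on C7. That atom neither gains nor loses a neighbour, yet two of the four changing bonds end on it, C7-C6 and C9-C7. The group also sits next to the breaking bond: C6, one end of C3-C6, is bonded to C7, while C3, the other end, lies across the ring from C7. Three questions open up. How high is the barrier with each group? Do the charges at the two ends of the breaking bond differ between the members, and at which end? Does the energy of the whole step differ?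

Energies need a convention: barriers are counted from the reactant at its lowest located minimum; unless something else is named they are given in electronic energy, in the gas phase, at ωB97M-V/def2-TZVP//B3LYP-D3(BJ)/def2-SVP. In the calculation, going from the 4-(dimethylamino)phenyl member to the pentafluorophenyl member raises the barrier in electronic energy above the reactant at its lowest located minimum at ωB97M-V/def2-TZVP//B3LYP-D3(BJ)/def2-SVP in the gas phase by 1.6 kcal/mol, from 37.1 kcal/mol to 38.7 kcal/mol.

The saddle points come next, and for them a second convention applies: bond orders are Wiberg bond orders in the IAO basis and charges are IAO charges, at B3LYP-D3(BJ)/def2-SVP. On the position of each along the path, the transition state is central in both members. The change was made on C7, and C6 is the ring neighbour of C7 at the breaking bond. What charge does C6 carry in each member? The charge on C6 at the transition state of the pentafluorophenyl member, -0.24 e, is more positive than that at the transition state of the 4-(dimethylamino)phenyl member, -0.27 e. The other end of C3-C6 is C3, across the ring from C7. Does its charge differ between the members? The charge on C3 at the transition state of the 4-(dimethylamino)phenyl member, -0.25 e, and that at the transition state of the pentafluorophenyl member, -0.25 e, are about the same.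

Where the step ends is the remaining question. In both products the group stays on C7, which now holds a methylene end through C7-C6 and a vinyl arm through C9-C7. Comparing the two sides of each reaction, the reaction energy in electronic energy between the separate, relaxed molecules of the two sides at ωB97M-V/def2-TZVP//B3LYP-D3(BJ)/def2-SVP in the gas phase for the 4-(dimethylamino)phenyl member, -4.8 kcal/mol, and that for the pentafluorophenyl member, -4.0 kcal/mol, are about the same.

Energies taken from the geometry optimisations give one further comparison: the barrier in electronic energy above the reactant at its lowest located minimum at B3LYP-D3(BJ)/def2-SVP in the gas phase for the 4-(dimethylamino)phenyl member, 35.5 kcal/mol, is lower than that for the pentafluorophenyl member, 36.9 kcal/mol.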